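Note to self: read the drawn structures first, numbers later. In `O=[C:8]=[CH2:6].FC(F)(F)C=[C:9]=[O:7]>>O=[C:8]1[CH2:6]/[C:9](=C\C(F)(F)F)[O:7]1`, C6 is a bare methylene end with two hydrogens, bonded to C8, which carries only its oxygen. On the other ketene, C9 carries O7 and is double-bonded to a carbon that bears the trifluoromethyl group. The product `O=[C:8]1[CH2:6]/[C:9](=C\C(F)(F)F)[O:7]1` has a four-membered ring. C6-C9 forms and C8-O7 forms. C6-C8 drops to a single bond. C9-O7 drops to a single bond.

As drawn, from left to right, this step is a [2+2] cycloaddition of two ketenes to a 4-alkylidene beta-lactone (the diketene type).

The forecaster reasoned that C6, the nucleophilic end, would reach toward C9, the strongly electrophilic central carbon, and that the in-plane lone pair of O7 would swing onto C8 later. It expected the trifluoromethyl group to make C9 more electrophilic and to bring the barrier under that of the bare ketene dimerization. The forecaster reasoned that trading two cumulated double bonds for two single bonds should make the step clearly exothermic, and that the four-membered ring should eat part of the gain.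

So how high is the saddle point? For the energies, the level is ωB97M-V/def2-TZVP//B3LYP-D3(BJ)/def2-SVP in the gas phase and the energies are given in electronic energy, unless something else is named; a barrier is counted from the separated molecules. The saddle point comes with a barrier in electronic energy above the separated molecules at ωB97M-V/def2-TZVP//B3LYP-D3(BJ)/def2-SVP in the gas phase that comes to 14.6 kcal/mol.

The blind forecast of 22.0 kcal/mol for the barrier in electronic energy above the separated molecules at ωB97M-V/def2-TZVP//B3LYP-D3(BJ)/def2-SVP in the gas phase lies 7.4 kcal/mol over the calculated value.

Worth keeping straight: this one saddle point carries several barrier numbers, so I go through them kind by kind. With the zero-point term counted, the step has a barrier in electronic energy with zero-point energy above the separated molecules at ωB97M-V/def2-TZVP//B3LYP-D3(BJ)/def2-SVP in the gas phase that comes to 16.8 kcal/mol.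

The heat that must go in at constant pressure to carry the two molecules up to the saddle point is the quantity to place next. For this step the calculation has a barrier in enthalpy above the separated molecules at ωB97M-V/def2-TZVP//B3LYP-D3(BJ)/def2-SVP in the gas phase that comes to 15.8 kcal/mol.

Free energy comes next, and the harmonic treatment gives a barrier in free energy (harmonic, 1 atm) above the separated molecules at ωB97M-V/def2-TZVP//B3LYP-D3(BJ)/def2-SVP in the gas phase that comes to 28.5 kcal/mol. Treating the low modes after Grimme gives a barrier in free energy (low modes after Grimme, 1 atm) above the separated molecules at ωB97M-V/def2-TZVP//B3LYP-D3(BJ)/def2-SVP in the gas phase that comes to 28.8 kcal/mol.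

Then the standard state. The harmonic version now comes as a barrier in free energy (harmonic, 1 M) above the separated molecules at ωB97M-V/def2-TZVP//B3LYP-D3(BJ)/def2-SVP in the gas phase that comes to 26.6 kcal/mol. The low-mode version comes as a barrier in free energy (low modes after Grimme, 1 M) above the separated molecules at ωB97M-V/def2-TZVP//B3LYP-D3(BJ)/def2-SVP in the gas phase that comes to 26.9 kcal/mol.

Now where the step leads. The step closes with a reaction energy of -25.2 kcal/mol in electronic energy between the minima at the two ends of the path at ωB97M-V/def2-TZVP//B3LYP-D3(BJ)/def2-SVP in the gas phase. The same path has a reaction energy of -24.0 kcal/mol in electronic energy between the minima at the two ends of the path at B3LYP-D3(BJ)/def2-SVP in the gas phase. The two sides show a reaction energy of -28.4 kcal/mol in electronic energy between the separate, relaxed molecules of the two sides at ωB97M-V/def2-TZVP//B3LYP-D3(BJ)/def2-SVP in the gas phase.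

The blind forecast of -26.0 kcal/mol for the reaction energy in electronic energy between the separate, relaxed molecules of the two sides at ωB97M-V/def2-TZVP//B3LYP-D3(BJ)/def2-SVP in the gas phase lies 2.4 kcal/mol over the calculated value.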